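`Cl[C:2]#[N+:9][O-:6].C[C:7](C)=[N:3]C(F)(F)F>>C[C:7]1(C)[O:6][N:9]=[C:2](Cl)[N:3]1C(F)(F)F`

`[CH:2]#[N+:9][O-:6].C[C:7](C)=[N:3]C(F)(F)F>>C[C:7]1(C)[O:6][N:9]=[CH:2][N:3]1C(F)(F)F`

The two reactions drawn here belong to one class: read from left to right, each is a 1,3-dipolar cycloaddition of a nitrile oxide to an imine.

The chloro member and the hydrogen member share one imine, `C[C:7](C)=[N:3]C(F)(F)F`, in which C7 carries two methyl groups and a double bond to N3, and N3 carries a trifluoromethyl group. Each nitrile oxide, `[O-:6][N+:9]#[C:2]Cl` in the chloro member and `[CH:2]#[N+:9][O-:6]` in the hydrogen member, is a chain of C2, N9 and O6, with a triple bond between C2 and N9, a single bond between N9 and O6, a positive formal charge on N9 and a negative one on O6. Two bonds form in both members: C2-N3 joins the carbon end of the nitrile oxide to the imine nitrogen, and O6-C7 joins its oxygen end to the imine carbon. No bond breaks as drawn. N3-C7 drops to a single bond, and C2-N9 is drawn as a double bond in the product. The one group that is changed is the substituent on C2: a chlorine atom in the chloro member, a hydrogen atom in the hydrogen member. C2 is an atom that gains a bond, and the changed group sits directly on it. Each product, `C[C:7]1(C)[O:6][N:9]=[C:2](Cl)[N:3]1C(F)(F)F` for the chloro member and `C[C:7]1(C)[O:6][N:9]=[CH:2][N:3]1C(F)(F)F` for the hydrogen member, is a neutral ring of five atoms, running C7, O6, N9, C2, N3.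

The barriers are given at B3LYP-D3(BJ)/def2-SVP, in the gas phase, all of them; for either member a barrier is the height above the separated molecules; two barriers that lie 1.0 kcal/mol or less apart count as too close to call; both kinds of energy rest on the geometries computed at B3LYP-D3(BJ)/def2-SVP, and the harmonic frequencies are computed there too; a free energy here means 298.15 K and an ideal gas at 1 atm for every molecule; the free energy, unlike the electronic energy, counts that two separate molecules give up free motion to reach one saddle point.

The chloro member comes to a barrier of 3.3 kcal/mol in electronic energy, the hydrogen member to one of 8.8 kcal/mol: the two lie 5.5 kcal/mol apart, and the chloro member has the lower barrier.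

In free energy the calculation gives 18.6 kcal/mol for the chloro member and 22.1 kcal/mol for the hydrogen member; the chloro member's is the lower by 3.5 kcal/mol.

The change from electronic energy to free energy moves the chloro member's barrier by +15.3 kcal/mol and the hydrogen member's by +13.3 kcal/mol: the gap (the hydrogen member's barrier less the chloro member's) goes from +5.5 kcal/mol to +3.5 kcal/mol and so moves by 2.0 kcal/mol.

With 70 pairs of 61 reactions of this class counted, the same change of the kind of energy moves a barrier by 13.1 kcal/mol in the median and a pair's gap by 0.8 kcal/mol, sizes without sign; eight of ten gaps move by 1.5 kcal/mol or less; of the 59 pairs whose gap is called in electronic energy, the order in free energy is the same in 46, the reverse in none and too close to call in 13; the class's count takes in this pair too.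

Turning to a further pair of the class, take the gap in electronic energy as the estimate of the gap in free energy, usually to within 1.5 kcal/mol; a single barrier is another matter: its median move, 13.1 kcal/mol, is at least twice the gap's, 0.8 kcal/mol; these numbers are on the change of the kind of energy alone, not on how true the harmonic treatment is.

Here the gap moves by 2.0 kcal/mol, which is beyond the allowance of 1.5 kcal/mol; the chloro member has the lower barrier in electronic energy and in free energy alike: the order holds.

How often such an estimate holds was counted on some computed cases of the class; for further cases it may hold less often.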